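Start with what hangs on the reacting carbons in `CO[C@]1(C)C[C@H:1]2[CH:3]=[CH:8][C@@H:2]1[N:9]=[N:4]2>>CO[C@]1(C)C[CH:1]=[CH:3][CH:8]=[CH:2]1.[N:4]#[N:9]`. C1 and C2 are the two bridgeheads, each carrying one hydrogen, and N4 and N9 span them as a two-atom azo bridge. C1 has a methylene group next to it. C2 sits right beside the ring carbon that carries both the methoxy group and the methyl group. C3 is bonded to C1, C8 is bonded to C2, and C3 and C8 share the one carbon-carbon double bond of the ring. The carbon ring has six members. So the two bridgeheads are not alike: the substituted carbon stands on one side of the bridge only. Two bonds break, C1-N4 and N9-C2. C1-C3 and C2-C8 rise to double bonds, N4-N9 rises to a triple bond, C3-C8 drops to a single bond, and the products are the diene `CO[C@@]1(C)C=CC=CC1` and dinitrogen, `N#N`.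

The step drawn here, read from left to right, is a retro-Diels-Alder loss of dinitrogen from the bridged adduct of an azine and an alkene or allene.

The forecaster reasoned that the product side would lie so far below the reactant that the transition state should be early. It reasoned that the substituted ring carbon next to C2 would weaken N9-C2 and let that bond stretch ahead of C1-N4. It expected a single stage with one transition state and no intermediate. The forecaster expected a low barrier because the bridge would leave as a very stable small molecule.

Now to the calculation. Unless the sentence names something else, read every energy as electronic energy at B3LYP-D3(BJ)/def2-SVP in the gas phase and every barrier as measured from the minimum at the reactant end of the path. Bond orders are Wiberg bond orders in the IAO basis.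

Where does the transition state lie? The transition state lies at 25% of the stretch of the path in which the bonds change. The blind forecast that the transition state would be early holds: early or late is judged here by the bond orders: on average the two breaking bonds have come 36% of their way at the transition state (early under 40%, late over 60%), which makes it early; the place on the way, in per cent of the stretch, is a second measure.

Do C1-N4 and N9-C2 break in sequence? The blind forecast that N9-C2 would change before C1-N4 along the path does not hold: along the path C1-N4 and N9-C2 change together. C1-N4 and N9-C2 are about equally far along at the transition state. C1-N4 has made half of its change by 33% of the stretch of the path in which the bonds change, and N9-C2 has made half of its change by 34% of that stretch.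

How high is the climb? The calculation gives a 9.6 kcal/mol barrier at ωB97M-V/def2-TZVP//B3LYP-D3(BJ)/def2-SVP in the gas phase, in electronic energy, above the minimum at the reactant end of the path. Beside it stands a 6.3 kcal/mol barrier at B3LYP-D3(BJ)/def2-SVP in the gas phase, in electronic energy, above the minimum at the reactant end of the path. The blind forecast of 19.0 kcal/mol for the barrier in electronic energy above the minimum at the reactant end of the path at B3LYP-D3(BJ)/def2-SVP in the gas phase came out 12.7 kcal/mol too high.

The profile as a whole: the blind forecast that the path would run in one stage holds: the path has a single stage.

Watch C1-N4 and N9-C2 beyond the summit. At 51% of the stretch of the path in which the bonds change, the electronic energy at B3LYP-D3(BJ)/def2-SVP in the gas phase is 3.6 kcal/mol below the minimum at the reactant end of the path, with C1-N4 at 2.10 Å (bond order 0.24), N9-C2 at 2.08 Å (0.25). Look at the same two bonds once more. At 99% of that stretch the energy is -25.5 kcal/mol, with C1-N4 at 2.57 Å (bond order 0.04), N9-C2 at 2.50 Å (0.05).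

From the point at 99% of that stretch the energy has 11.5 kcal/mol yet to fall to the minimum at the product end of the path. The step comes to a -37.0 kcal/mol reaction energy at B3LYP-D3(BJ)/def2-SVP in the gas phase, in electronic energy, between the minima at the two ends of the path.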